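Take nothing on trust here, starting with the bonds. In `C/[CH:6]=[N:1]\[CH:2]=[C:7](/C)C(N)N>>C/[CH:6]=[N+:1]1\[CH-:2][C@:7]1(C)C(N)N` one bond has to be made, C7-N1, and none is drawn as broken. C7-C2 drops to a single bond. Read the left side with care: N1 stands between C6 and C2, with a double bond to C6 and a single bond to C2, and C2 carries the double bond to C7. C7 also bears a methyl group and a carbon with two amino groups. C6 carries a methyl group of its own. Now the right side: N1, C2 and C7 are linked in a ring, N1 has a formal positive charge and C2 a formal negative one. The drawn product holds a three-membered ring. The double bond between C6 and N1 stands in both drawings. Neither drawing says how far C7 and N1 stand apart at any moment on the way, or what lies between the two ends.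

Two conventions come in here, for any number to mean something. The level is B3LYP-D3(BJ)/def2-SVP in the gas phase and the energies are given in electronic energy, unless something else is named; a barrier is counted from the minimum at the reactant end of the path. Throughout, by bond order is meant the Wiberg bond order in the IAO basis. The path has a single stage.

Take the one new bond, C7-N1: at a point partway along the stretch, how long is it, and what bond order does it carry? At 51% of the stretch of the path in which the bonds change the electronic energy at B3LYP-D3(BJ)/def2-SVP in the gas phase is 59.9 kcal/mol above the minimum at the reactant end of the path, with C7-N1 at 1.91 Å (bond order 0.35). And where along the stretch does C7-N1 reach the midpoint of its change? C7-N1 reaches half of its change at 58% of the stretch of the path in which the bonds change. Where, then, does the transition state lie? The transition state lies at 66% of that stretch. Is that position early or late, going by the bonds? Judged by how far the bond changes have come, the transition state is late. How high does that saddle point stand above the reactant end? The calculation finds a barrier in electronic energy above the minimum at the reactant end of the path at B3LYP-D3(BJ)/def2-SVP in the gas phase that comes to 62.8 kcal/mol. Beside it stands a barrier in electronic energy above the minimum at the reactant end of the path at ωB97M-V/def2-TZVP//B3LYP-D3(BJ)/def2-SVP in the gas phase that comes to 65.2 kcal/mol.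

Back to C7-N1 on the other side of the saddle point: what length and bond order does the calculation give it there? At 73% of the stretch of the path in which the bonds change the electronic energy at B3LYP-D3(BJ)/def2-SVP in the gas phase is 62.2 kcal/mol above the minimum at the reactant end of the path, with C7-N1 at 1.70 Å (bond order 0.65). The point at 73% of that stretch is not the path's end: its energy stands 9.2 kcal/mol above the minimum at the product end of the path. The step carries a reaction energy of 53.0 kcal/mol in electronic energy between the minima at the two ends of the path at B3LYP-D3(BJ)/def2-SVP in the gas phase.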